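`C/[N+:5]([CH2-:2])=[CH:6]\C#N.C[C:7]#[C:1]Br>>C[N:5]1[CH2:2][C:1](Br)=[C:7](C)[C@@H:6]1C#N`

`C/[N+:5]([CH2-:2])=[CH:6]\[C:3](C)=O.C[C:7]#[C:1]Br>>C[N:5]1[CH2:2][C:1](Br)=[C:7](C)[C@H:6]1[C:3](C)=O`

One class holds both reactions shown: taken from left to right as drawn, either one is a 1,3-dipolar cycloaddition of an azomethine ylide to an alkyne.

The cyano member and the acetyl member share the alkyne and the frame of the ylide. In both, the left-hand side holds two separate molecules: the alkyne, with bromine on C1 and the triple bond C7-C1, and an ylide in which N5, formally positive and carrying a methyl group, is bonded to the formally negative methylene carbon C2 and by a double bond to C6. The right-hand side of each is one neutral molecule, with a five-membered ring of N5, C2, C1, C7 and C6. It has two bonds that the left-hand side lacks, C6-C7 and C2-C1. A double bond joins C7 and C1 in the ring, in place of the triple bond, and the carbon-nitrogen double bond of the ylide is a single bond there; no bond is gone altogether. The one changed group is the substituent on C6: a cyano group in the cyano member and, in the acetyl member, an acetyl group bonded through its carbonyl carbon C3. On both sides it sits directly on C6, an atom at which one of the new bonds forms. In the ring, C6 stands between N5 and C7.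

Reactants and products keep the structures optimised at B3LYP-D3(BJ)/def2-SVP, at whichever level their energy is computed; reaction energies are ranked with their signs, the more negative being the lower, and not ranked at 1.0 kcal/mol or less apart; both reaction energies are defined alike: the difference between the separate, relaxed molecules of the two sides, with the left-hand side subtracted; the four reaction energies are electronic energies, computed for the gas phase.

Taken at B3LYP-D3(BJ)/def2-SVP, the reaction energy is -78.3 kcal/mol in the cyano member's case and -77.0 kcal/mol in the acetyl member's; the cyano member's reaction energy is the lower of the two, by 1.3 kcal/mol.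

At ωB97M-V/def2-TZVP the reaction energy of the cyano member is -83.6 kcal/mol and that of the acetyl member -81.9 kcal/mol: a difference of 1.7 kcal/mol, and the cyano member lies lower.

The acetyl member's reaction energy less the cyano member's equals the energy of an exchange on paper, in which the acetyl member's reaction runs forwards and the cyano member's backwards.

Between B3LYP-D3(BJ)/def2-SVP and ωB97M-V/def2-TZVP the shifts in reaction energy are -5.3 kcal/mol for the cyano member, -4.9 kcal/mol for the acetyl member; the difference was +1.3 kcal/mol and becomes +1.7 kcal/mol: a change of 0.4 kcal/mol.

The count for this class covers 876 pairs built from 582 reactions: one reaction energy shifts by 3.6 kcal/mol and a pair's difference by 0.9 kcal/mol (median sizes); in eight pairs out of ten the difference changes by 2.0 kcal/mol at most; 763 pairs can be ranked at B3LYP-D3(BJ)/def2-SVP, and at ωB97M-V/def2-TZVP the ranking is unchanged in 737, reversed in 1 and lost, as too close, in 25; the pairs counted for the class include this pair.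

On a further pair from this class, take the difference as it stands at B3LYP-D3(BJ)/def2-SVP and use that value at ωB97M-V/def2-TZVP: eight pairs out of ten stay within 2.0 kcal/mol; the ranking is kept in 737 of 763 ranked pairs; a difference changes by 0.9 kcal/mol in the median, a reaction energy on its own shifts by 3.6 kcal/mol: at least twice as much; the accuracy of either level is not what these counts test.

Held against that rule, this pair's difference changes by 0.4 kcal/mol, within the rule's 2.0 kcal/mol; the ranking is the same both times: the cyano member lies lower at B3LYP-D3(BJ)/def2-SVP and at ωB97M-V/def2-TZVP.

How often such an estimate holds was counted on some computed cases of the class; for further cases it may hold less often.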